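`CN(C)C(=O)[CH:2]=[N+:3]=[N-:6].C[C:9]#[C:4]c1ccoc1`

Let us start at the board with what the drawing gives us. On the diazo side, C2 carries a hydrogen and the dimethylamide group, attached through its carbonyl carbon; C2 is joined to N3, and N6 stands at the end of the chain. On the alkyne side, C9 carries a methyl group and C4 carries a furan ring. Here is the step as drawn: `CN(C)C(=O)[CH:2]=[N+:3]=[N-:6].C[C:9]#[C:4]c1ccoc1>>CN(C)C(=O)[C@H:2]1[N:3]=[N:6][C:4](c2ccoc2)=[C:9]1C`.

As drawn, from left to right, this step is a 1,3-dipolar cycloaddition of a diazo compound to an alkyne.

Reading across the arrow, we see that C2-C9 forms and N6-C4 forms. The product holds a ring of five atoms: C2, N3, N6, C4 and C9. C2-N3 is double on the left and single in that ring, while C9-C4 is a triple bond on the left and a double bond on the right.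

We locate the saddle point and the minima on both sides at B3LYP-D3(BJ)/def2-SVP, and every other level we discuss today is a single point on those structures. At the saddle point, the reacting atoms form a ring of five atoms. The carbonyl group on C2 is s-trans, with its oxygen on the side of its bond to C2 away from the double bond C2-N3.

How high does the saddle point stand, and what energy separates the two sides of the step? What follows is electronic energy at B3LYP-D3(BJ)/def2-SVP in the gas phase, with each barrier counted from the separated molecules, wherever nothing else is named. For the saddle point, the calculation arrives at a 17.4 kcal/mol barrier in electronic energy above the separated molecules at B3LYP-D3(BJ)/def2-SVP in the gas phase. For the whole step, we have a reaction energy of -49.6 kcal/mol in electronic energy between the separate, relaxed molecules of the two sides at B3LYP-D3(BJ)/def2-SVP in the gas phase.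

Now we keep every structure and change only the level. How far does each number differ from one level to the next? We begin with B3LYP/6-31G(d), so let us write its two numbers beneath the ones we have. Here the saddle point comes out with a 25.0 kcal/mol barrier in electronic energy above the separated molecules at B3LYP/6-31G(d)//B3LYP-D3(BJ)/def2-SVP in the gas phase. The step as a whole comes out with a reaction energy of -44.0 kcal/mol in electronic energy between the separate, relaxed molecules of the two sides at B3LYP/6-31G(d)//B3LYP-D3(BJ)/def2-SVP in the gas phase. Set against B3LYP-D3(BJ)/def2-SVP, B3LYP/6-31G(d)//B3LYP-D3(BJ)/def2-SVP raises the barrier, counted from the separated molecules, by 7.6 kcal/mol; both barriers are in electronic energy in the gas phase.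

Next on the board is PBE0-D3(BJ)/def2-TZVP, which brings another functional and another basis set. What does this level make of the saddle point? The calculation yields a 20.1 kcal/mol barrier in electronic energy above the separated molecules at PBE0-D3(BJ)/def2-TZVP//B3LYP-D3(BJ)/def2-SVP in the gas phase. Across the whole step, we write down a reaction energy of -52.7 kcal/mol in electronic energy between the separate, relaxed molecules of the two sides at PBE0-D3(BJ)/def2-TZVP//B3LYP-D3(BJ)/def2-SVP in the gas phase. Set against B3LYP-D3(BJ)/def2-SVP, PBE0-D3(BJ)/def2-TZVP//B3LYP-D3(BJ)/def2-SVP raises the barrier, counted from the separated molecules, by 2.7 kcal/mol; both barriers are in electronic energy in the gas phase.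

That leaves ωB97X-D/def2-SVP, which has the basis set of the geometry's own level with another functional. And here? The saddle point receives a 21.2 kcal/mol barrier in electronic energy above the separated molecules at ωB97X-D/def2-SVP//B3LYP-D3(BJ)/def2-SVP in the gas phase. For the step, our last entry is a reaction energy of -54.9 kcal/mol in electronic energy between the separate, relaxed molecules of the two sides at ωB97X-D/def2-SVP//B3LYP-D3(BJ)/def2-SVP in the gas phase. Set against B3LYP-D3(BJ)/def2-SVP, ωB97X-D/def2-SVP//B3LYP-D3(BJ)/def2-SVP raises the barrier, counted from the separated molecules, by 3.8 kcal/mol; both barriers are in electronic energy in the gas phase.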